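Two molecules are on the page, and I start with what sits on the reacting atoms. One partner is the alcohol `[CH3:7][OH:1]`. Its carbon, C7, carries O1 and three hydrogens, and H7 is one of those three. O1 carries H1. The names tell me which hydrogen is which: H7 is the one on carbon, H1 the one on oxygen. The other partner is `[CH2:3]=[N:9]c1cccc(C#N)c1`. C3 is a methylene end, double-bonded to N9. C3 carries two hydrogens and N9 carries none. N9 sits on a benzene ring. The same ring carries a cyano group, with one ring carbon between the carbon that holds N9 and the carbon that holds the cyano group.

The whole step, as drawn, is this: `[CH3:7][OH:1].N#Cc1cccc([N:9]=[CH2:3])c1>>[CH2:7]=[O:1].N#Cc1cccc([NH:9][CH3:3])c1`. As drawn, from left to right, this step is an uncatalysed transfer of two hydrogens from an alcohol to an imine.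

I compare the two sides atom by atom. On the right, the former H7 sits on C3, so H7-C3 forms and H7-C7 breaks. The former H1 sits on N9, so H1-N9 forms and O1-H1 breaks. That makes two bonds that form and two that break. C7-O1 rises to a double bond. C3-N9 drops to a single bond. The ring and the cyano group look the same on both sides. I want the drawing settled in my head, and now it is.

Now I fix the terms for the numbers. The level is B3LYP-D3(BJ)/def2-SVP in the gas phase and the energies are given in electronic energy, unless something else is named; a barrier is counted from the complex of the two partners. Bond orders are Wiberg bond orders in the IAO basis and charges are IAO charges.

I follow H7 and H1 along the path, with H7-C3 and H1-N9 the bonds to look at. 1% into the stretch of the path in which the bonds change, the electronic energy at B3LYP-D3(BJ)/def2-SVP in the gas phase stands at 10.2 kcal/mol above the complex of the two partners; H7-C3 is 1.97 Å long (bond order 0.05), H1-N9 is 1.67 Å long (0.13), H7-C7 is 1.11 Å long (0.91), O1-H1 is 0.98 Å long (0.74).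

The saddle point is the next thing to place. Where does the transition state lie? The transition state lies at 51% of the stretch of the path in which the bonds change. How high does the path stand there? The calculation gives a barrier in electronic energy above the complex of the two partners at B3LYP-D3(BJ)/def2-SVP in the gas phase that comes to 28.8 kcal/mol. Beside it stands a barrier in electronic energy above the complex of the two partners at ωB97M-V/def2-TZVP//B3LYP-D3(BJ)/def2-SVP in the gas phase that comes to 35.5 kcal/mol. How far have the bond changes come there? Judged by how far the bond changes have come at the transition state, 50% on average (under 40% early, over 60% late), the transition state is central; the per cent of the stretch says where it lies on the way, which is another measure. The path has a single stage.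

Now I turn to H7-C7 and O1-H1, the two bonds that break, and I read them next to H7-C3 and H1-N9. 75% into the stretch of the path in which the bonds change, the electronic energy at B3LYP-D3(BJ)/def2-SVP in the gas phase stands at 15.8 kcal/mol above the complex of the two partners; H7-C3 is 1.17 Å long (bond order 0.77), H1-N9 is 1.03 Å long (0.77), H7-C7 is 1.63 Å long (0.17), O1-H1 is 1.55 Å long (0.12). At 75% of that stretch the path is not yet at its end: the energy there lies 22.8 kcal/mol above the minimum at the product end of the path. For the whole step the computed result is a reaction energy of -7.0 kcal/mol in electronic energy between the minima at the two ends of the path at B3LYP-D3(BJ)/def2-SVP in the gas phase.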